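`CCO/[CH:1]=[CH:7]\[CH2:3][O:2][C:4]#[N:8]`

What happens to this rearrangement when the group on C1 is an ethoxy group in place of a cyclopentyl ring?

Let us start with the drawings, because they already tell us a good deal. The ethoxy member is `CCO/[CH:1]=[CH:7]\[CH2:3][O:2][C:4]#[N:8]>>CCO[C@@H:1]([CH:7]=[CH2:3])[N:8]=[C:4]=[O:2]`, and the cyclopentyl member is `C1CCC(/[CH:1]=[CH:7]\[CH2:3][O:2][C:4]#[N:8])C1>>C1CCC([C@@H:1]([N:8]=[C:4]=[O:2])[CH:7]=[CH2:3])C1`. In both, C1 is an alkene carbon and C7 is its partner in the double bond. C7 is joined to the methylene carbon C3, and C3 carries O2 of the cyanate group, whose C4 and N8 form the cyano end. N8-C1 forms and O2-C3 breaks. On the way, C3-C7 rises to a double bond, C7-C1 drops to a single bond, and the cyanate group becomes an isocyanate group as O2-C4 rises to a double bond and C4-N8 drops from a triple to a double bond. The reacting atoms form a ring of six atoms at the transition state. The varied group therefore sits directly on an atom that gains a bond: C1, where N8 arrives.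

What might one foresee from that alone? The forecaster reasoned that the stretching of O2-C3 would give the three-carbon piece cation-like character. It expected a share of positive charge on C1. Anything that supports such charge should lower the barrier. A cyclopentyl ring was expected to offer only some support. The forecaster argued that the ethoxy oxygen would feed a lone pair straight into the emptying orbital at C1. It thought the same group would also lower the starting point through conjugation with the alkene, but it judged that this would cancel only part of the advantage. The forecaster expected the ethoxy member to have the lower barrier, and it guessed a figure for the gap.

Unless something else is named, an energy here is an electronic energy at ωB97M-V/def2-TZVP on geometries from B3LYP-D3(BJ)/def2-SVP in the gas phase, and a barrier is counted from the reactant at its lowest located minimum. The blind forecast that the ethoxy member would have the lower barrier holds: the barrier in electronic energy above the reactant at its lowest located minimum at ωB97M-V/def2-TZVP//B3LYP-D3(BJ)/def2-SVP in the gas phase for the cyclopentyl member, 19.0 kcal/mol, is higher than that for the ethoxy member, 13.3 kcal/mol. As for the size of the gap, the blind forecast of 4.0 kcal/mol for the gap by which the ethoxy member would lie below the other, both barriers taken in electronic energy above the reactant at its lowest located minimum at ωB97M-V/def2-TZVP//B3LYP-D3(BJ)/def2-SVP in the gas phase, came out 1.7 kcal/mol too small, which counts as a hit. From one member to the other, the barrier in electronic energy above the reactant at its lowest located minimum at ωB97M-V/def2-TZVP//B3LYP-D3(BJ)/def2-SVP in the gas phase of the ethoxy member lies 5.7 kcal/mol below that of the cyclopentyl member.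

Now let us look inside each transition state. The bond orders are of Wiberg's kind, in the IAO basis and the charges are IAO charges, at B3LYP-D3(BJ)/def2-SVP. Begin with N8-C1, the bond that closes on the carbon carrying the group: the share of its change in bond order that N8-C1 has made at the transition state of the cyclopentyl member, 16%, is larger than that at the transition state of the ethoxy member, 9%. Each member has its own balance between the two drawn bonds. O2-C3 is further along than N8-C1 at the transition state of the ethoxy member, and O2-C3 is further along than N8-C1 at the transition state of the cyclopentyl member. Then comes O2-C3, the bond that breaks at the other end of the ring, and here the two members are about the same in the share of its change in bond order that O2-C3 has made, the charge on O2 and the charge on C3, all at the transition state.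

Return now to the two atoms of the new bond. On C1 itself, the charge on C1 at the transition state of the ethoxy member, 0.19 e, is more positive than that at the transition state of the cyclopentyl member, 0.02 e. At N8, the atom arriving there, the charge on N8 at the transition state of the cyclopentyl member, -0.42 e, is more positive than that at the transition state of the ethoxy member, -0.45 e. As for the place of the saddle point on the path, the transition state is early in both members.

At the end of the step, the reaction energy in electronic energy between the reactant and the product, each at its lowest located minimum at ωB97M-V/def2-TZVP//B3LYP-D3(BJ)/def2-SVP in the gas phase for the cyclopentyl member, -27.0 kcal/mol, is lower than that for the ethoxy member, -23.9 kcal/mol. A final look goes to the method that supplied the geometries, where the barrier in electronic energy above the reactant at its lowest located minimum at B3LYP-D3(BJ)/def2-SVP in the gas phase for the ethoxy member, 9.8 kcal/mol, is lower than that for the cyclopentyl member, 15.0 kcal/mol.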